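Notes to self on the fragmentation of `CCNCC#N`, labelled `C[CH2:3][NH:8][CH2:5][C:7]#[N:2]`. What sits where: N8 is a secondary amine nitrogen. On one side it carries an ethyl group, whose carbon C3 bears H3 and a methyl group. On the other side it carries the methylene carbon C5, which is bonded to the cyano carbon C7, and C7 is triply bonded to N2. The products are `[H]/[N:8]=[CH:3]/C` and `[NH:2]=[C:7]=[CH2:5]`.

Bond bookkeeping from the drawings: C3-H3 breaks, N2-H3 forms, N8-C5 breaks. C3-N8 rises to a double bond and C5-C7 rises to a double bond. The triple bond at the cyano end is drawn as a double bond in the product. Counting H3, C3, N8, C5, C7 and N2 gives a ring of six reacting atoms at the transition state.

What a forecaster working from the structures alone expected. The forecaster reasoned that the lone pair on N8 would help H3 leave by feeding the growing double bond to C3. It reasoned that the cyano nitrogen should be a poor place to deliver a hydrogen, and that forcing the cyano group into the ring would cost energy. The forecaster judged that both fragments would be less stable than the saturated amine, so it expected a transition state pushed toward the product side and a barrier to go with that. The forecaster argued that H3 would have to pull away from C3 before it could come within bonding reach of N2, so it expected the carbon-hydrogen break to run ahead of the nitrogen-hydrogen bond. The forecaster thought that the cleavage at N8 would be coupled to the hydrogen shift through the ring, so it expected a single pass without any resting region.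

Conventions for later: what follows is electronic energy at B3LYP-D3(BJ)/def2-SVP in the gas phase wherever nothing else is named, with each barrier counted from the minimum at the reactant end of the path. Also, bond orders are Wiberg bond orders in the IAO basis.

Now along the path, watching where H3 stands between C3 and N2 and how long the bond from N8 to C5 is. In the calculation, 23% into the stretch of the path in which the bonds change, the electronic energy at B3LYP-D3(BJ)/def2-SVP in the gas phase stands at 34.5 kcal/mol above the minimum at the reactant end of the path; N2-H3 is 1.67 Å long (bond order 0.10), C3-H3 is 1.11 Å long (0.83), N8-C5 is 1.75 Å long (0.88).

Next thing to look at is the top of the profile, with the same three bonds. There, 54% into that stretch the energy stands at 59.7 kcal/mol; N2-H3 is 1.17 Å long (bond order 0.60), C3-H3 is 1.55 Å long (0.28), N8-C5 is 1.99 Å long (0.46).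

Where does the transition state lie? On its position: the blind forecast that the transition state would be late holds: judged by how far the bond changes have come, the transition state is late.

How high is it? The calculation gives a 59.7 kcal/mol barrier in electronic energy above the minimum at the reactant end of the path at B3LYP-D3(BJ)/def2-SVP in the gas phase. On the same geometries the second method gives a 67.8 kcal/mol barrier in electronic energy above the minimum at the reactant end of the path at ωB97M-V/def2-TZVP//B3LYP-D3(BJ)/def2-SVP in the gas phase. On the height: the blind forecast of 48.0 kcal/mol for the barrier in electronic energy above the minimum at the reactant end of the path at B3LYP-D3(BJ)/def2-SVP in the gas phase came out 11.7 kcal/mol too low.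

Does the profile show anything besides one pass over the top? On the shape: the blind forecast that the path would run in one stage holds: the path runs in one stage.

And the sequence of the hydrogen transfer? On that point: the forecast that C3-H3 would change before N2-H3 along the path stays open: the calculation does not settle it.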